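What does this one step cost?

`C1CC[N:1](CC2C(C)(C)N(O)C(C)(C)C=2)CC1.C[CH2:8][Br:5]>>CC1(C)C=C(C[N+:1]2([CH2:8]C)CCCCC2)C(N1O)(C)C.[Br-:5]`

The step is a substitution of halide by a tertiary amine.

Which bonds have to change? N1-C8 forms and C8-Br5 breaks, and those are the only two bonds that change in the drawing. In the product N1 carries four carbons and a formal positive charge, and Br5 stands alone as a bromide anion.

What surrounds the reacting atoms? The substrate holds a saturated six-membered ring and a five-membered ring. The five-membered ring has one carbon-carbon double bond, a hydroxy group on its ring nitrogen, and two methyl groups on each of the two carbons beside that nitrogen. A methylene group joins the two rings. N1 belongs to the saturated ring, bears three carbons and has no hydrogen. C8 bears a methyl group, two hydrogens and Br5.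

Which lengths frame the change? The reactant side has C8-Br5 of length 1.96 Å at the path's start, and the product side has N1-C8 at 1.52 Å at the product end.

How do the three reacting atoms line up at the transition state? The optimised structure has an angle N1-C8-Br5 of 161° in the transition state.

And how long are the two changing bonds there? The computed geometry shows N1-C8 at 1.99 Å and C8-Br5 at 2.54 Å in the transition state.

How much bonding do those distances carry? Here GFN2-xTB provided charges and Wiberg bond orders. The same structure carries a bond order of 0.36 for N1-C8 at the transition state and a bond order of 0.51 for C8-Br5.

Which partner gives electrons to the other? In the calculation, the substrate has given up charge at the transition state, and the bromoethane has taken up charge at the saddle point.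

That leaves the question from the top.

The energies and structures were taken from OrbMol v2, which is a neural network potential.

For the cost, barriers start from the two partners' complex, as gas-phase electronic energy, unless said otherwise.

The step comes out with a 31.3 kcal/mol barrier. One starting conformer lies behind the barrier. The potential imitates ωB97M-V/def2-TZVPD.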